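`CC(C)[C:2]1([N+:6](=[O:3])[O-:5])CCC[CH2:7]1`

What barrier does this step have, and how far does that number differ from level to level when the structures stay those of one optimisation?

C2 of the ring carries an isopropyl group and, through N6, a nitro group with O3 and O5, and the neighbouring ring carbon C7 carries H7: `CC(C)[C:2]1([N+:6](=[O:3])[O-:5])CCC[CH2:7]1>>CC(C)[C:2]1=[CH:7]CCC1.[N:6](=[O:3])[OH:5]`. The ring of the reactant has five carbon atoms. As drawn, from left to right, this step is a five-centre loss of nitrous acid from a nitroalkane. The H7-O5 bond forms, H7-C7 breaks and C2-N6 breaks in the same step. C7-C2 rises to a double bond in the ring.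

The saddle point and the minima on both sides were optimised at B3LYP-D3(BJ)/def2-SVP, and every other level here is a single point on those structures. How high is the saddle point at the level of the optimisation, and what does each single point give? The setting, unless another is named: electronic energy, B3LYP-D3(BJ)/def2-SVP, the gas phase, with a barrier measured from the reactant at its lowest located minimum.

The calculation finds a barrier that comes to 40.0 kcal/mol in electronic energy above the reactant at its lowest located minimum at B3LYP-D3(BJ)/def2-SVP in the gas phase. The two sides of the step stand apart by a 26.0 kcal/mol reaction energy in electronic energy between the separate, relaxed molecules of the two sides at B3LYP-D3(BJ)/def2-SVP in the gas phase.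

The first two single points swap the basis set alone. What comes out for the first of them? It yields a barrier that comes to 40.8 kcal/mol in electronic energy above the reactant at its lowest located minimum at B3LYP-D3(BJ)/6-31G(d)//B3LYP-D3(BJ)/def2-SVP in the gas phase. Beside it stands a 25.4 kcal/mol reaction energy in electronic energy between the separate, relaxed molecules of the two sides at B3LYP-D3(BJ)/6-31G(d)//B3LYP-D3(BJ)/def2-SVP in the gas phase. From B3LYP-D3(BJ)/def2-SVP to B3LYP-D3(BJ)/6-31G(d)//B3LYP-D3(BJ)/def2-SVP the barrier, counted from the reactant at its lowest located minimum, moves by 0.8 kcal/mol: the two values count as about the same; both barriers are in electronic energy in the gas phase.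

And the second basis set? This single point yields a barrier that comes to 36.9 kcal/mol in electronic energy above the reactant at its lowest located minimum at B3LYP-D3(BJ)/def2-TZVP//B3LYP-D3(BJ)/def2-SVP in the gas phase. With it comes an 18.6 kcal/mol reaction energy in electronic energy between the separate, relaxed molecules of the two sides at B3LYP-D3(BJ)/def2-TZVP//B3LYP-D3(BJ)/def2-SVP in the gas phase. From B3LYP-D3(BJ)/def2-SVP to B3LYP-D3(BJ)/def2-TZVP//B3LYP-D3(BJ)/def2-SVP the barrier, counted from the reactant at its lowest located minimum, falls by 3.1 kcal/mol; both barriers are in electronic energy in the gas phase.

Two single points remain, from a second density functional, the first of them with the basis set of the optimisation. What does that one give? Here the step has a barrier that comes to 44.9 kcal/mol in electronic energy above the reactant at its lowest located minimum at ωB97X-D/def2-SVP//B3LYP-D3(BJ)/def2-SVP in the gas phase. Its partner is a 28.3 kcal/mol reaction energy in electronic energy between the separate, relaxed molecules of the two sides at ωB97X-D/def2-SVP//B3LYP-D3(BJ)/def2-SVP in the gas phase. From B3LYP-D3(BJ)/def2-SVP to ωB97X-D/def2-SVP//B3LYP-D3(BJ)/def2-SVP the barrier, counted from the reactant at its lowest located minimum, rises by 4.9 kcal/mol; both barriers are in electronic energy in the gas phase.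

What, finally, does the last basis set give? The answer is a barrier that comes to 41.7 kcal/mol in electronic energy above the reactant at its lowest located minimum at ωB97X-D/6-311+G(d,p)//B3LYP-D3(BJ)/def2-SVP in the gas phase. Alongside stands a 23.4 kcal/mol reaction energy in electronic energy between the separate, relaxed molecules of the two sides at ωB97X-D/6-311+G(d,p)//B3LYP-D3(BJ)/def2-SVP in the gas phase. From B3LYP-D3(BJ)/def2-SVP to ωB97X-D/6-311+G(d,p)//B3LYP-D3(BJ)/def2-SVP the barrier, counted from the reactant at its lowest located minimum, rises by 1.7 kcal/mol; both barriers are in electronic energy in the gas phase.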